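Let me begin with what the forecaster had. The forecaster saw the two structures, the bonds that change, the level and the medium. It saw no number of the calculation. I start from the same place.

Partner A is `C=[CH:1][NH2:4]`, which bears C1, H4, N4 and H1, and partner B is `[CH2:7]=[C:5](N)O`, which bears C5 and C7. I read the labels. H1 sits on C1 and H4 sits on N4. Both hydrogens move to partner B. C7-H1 forms and C5-H4 forms, while C1-H1 and N4-H4 break. So two bonds form and two break. C5 and C7 are the two ends of the double bond of partner B. C1 and N4 are joined in partner A and stay joined. With the two hydrogens between them, these four heavy atoms make a ring of six atoms at the transition state.

Now the forecaster's reasoning. The forecaster reasoned that partner A would pay with C1-H1 and N4-H4 and would get back only a second pi bond in a cumulated unit. It judged that unit to be poorly stabilized. The forecaster thought partner B would gain two saturated bonds to carbon but would give up the conjugation of its amino and hydroxyl groups with the double bond. The step as a whole was expected to be clearly uphill. It reasoned that an uphill concerted transfer should have a late transition state. The forecaster argued that the breaking bonds would be close to rupture and that the forming bonds would be nearly made. It judged the polarity to be somewhat mismatched. H1 should leave C1 as a hydridic hydrogen, and C7 should be the nucleophilic end of partner B. That mismatch should raise the barrier above that of a well-matched transfer. The forecaster expected C1-H1 to stretch further in absolute terms than N4-H4. It guessed one figure for the barrier and one length for each of these two bonds.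

Now the calculation. Energies are given in electronic energy at ωB97M-V/def2-TZVP//B3LYP-D3(BJ)/def2-SVP in the gas phase, unless something else is named, and a barrier is counted from the complex of the two partners. I split the climb into distortion and interaction. The 59.4 kcal/mol of electronic energy to distort partner A, the 29.0 kcal/mol of electronic energy to distort partner B and the electronic interaction energy of -31.4 kcal/mol between them add up to the barrier of 57.0 kcal/mol in electronic energy above the separated molecules at B3LYP-D3(BJ)/def2-SVP in the gas phase. The electronic distortion energy of partner A at B3LYP-D3(BJ)/def2-SVP in the gas phase, 59.4 kcal/mol, is larger than that of partner B, 29.0 kcal/mol. The frontier orbitals come next. The gap from the HOMO of partner A to the LUMO of partner B at B3LYP-D3(BJ)/def2-SVP, 6.7 eV, and the gap from the HOMO of partner B to the LUMO of partner A at B3LYP-D3(BJ)/def2-SVP, 6.8 eV, are about the same. For the whole step I have a reaction energy in electronic energy between the minima at the two ends of the path at ωB97M-V/def2-TZVP//B3LYP-D3(BJ)/def2-SVP in the gas phase that comes to 7.5 kcal/mol. Now the height from the complex. The calculation arrives at a barrier in electronic energy above the complex of the two partners at ωB97M-V/def2-TZVP//B3LYP-D3(BJ)/def2-SVP in the gas phase that comes to 73.1 kcal/mol. The blind forecast of 49.0 kcal/mol for the barrier in electronic energy above the complex of the two partners at ωB97M-V/def2-TZVP//B3LYP-D3(BJ)/def2-SVP in the gas phase was 24.1 kcal/mol too low.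

I go to the geometry. The saddle point has a single imaginary frequency of 1692i cm-1. I take the carbon side of partner A. The path shows C1-H1 at 1.10 Å at the reactant end of the path and C1-H1 at 1.35 Å at the transition state. The forecast of 1.48 Å for C1-H1 was 0.13 Å too long. On the nitrogen side I find N4-H4 at 1.02 Å at the reactant end of the path and N4-H4 at 1.30 Å at the transition state. The forecast of 1.34 Å for N4-H4 was 0.04 Å too long, which counts as a hit. Then the two new bonds on partner B. C7-H1 at the transition state, 1.35 Å, and C5-H4, 1.34 Å, are about the same.

I want a second measure beside the lengths. Charges are IAO charges and bond orders are Wiberg bond orders in the IAO basis, at B3LYP-D3(BJ)/def2-SVP. The bond order of C1-H1 at the transition state, 0.45, and that of N4-H4, 0.47, are about the same. The bond order of C7-H1 at the transition state, 0.49, and that of C5-H4, 0.45, are about the same. The ring also holds an N4-C1 bond order of 1.46 at the transition state and a C5-C7 bond order of 1.26. Now the path as a whole. Along the path the bonds change in one stage. Along the path C7-H1 and C5-H4 change together. How far have the bonds come? The four forming and breaking bonds have made 49% of their change in bond order on average at the transition state. The optimised structure has a synchronicity of 0.97 at the transition state. The blind forecast that the transition state would be late does not hold: the transition state is central.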